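Start with what sits at the reacting atoms in the drawing: `[CH3:6][OH:9].FC(F)C[CH:8]=[O:2]>>[CH2:6]=[O:9].FC(F)C[CH2:8][OH:2]`. As drawn, from left to right, this step is an uncatalysed transfer of two hydrogens from an alcohol to a carbonyl group.

The alcohol is methanol: C6 carries three hydrogens, one of them named H6, and a single bond to O9, and O9 carries H9. This partner has no substituent at either reacting atom. The carbonyl partner is an aldehyde with a three-carbon chain. Its C8 is the carbonyl carbon, with a double bond to O2, one hydrogen of its own and a methylene group. That methylene links to the end carbon of the chain, which bears two fluorines and one hydrogen. So the fluorines stand three bonds from C8, and neither of them sits on a reacting atom. O2 bears nothing beyond its bond to C8. Both molecules are neutral, and neither has a ring.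

Now the bookkeeping on the labels. Two hydrogens change owners, and each goes to its own end of the carbonyl group. H6 passes from carbon to carbon: H6-C6 breaks and H6-C8 forms. H9 passes from oxygen to oxygen: O9-H9 breaks and H9-O2 forms. That makes two bonds that form and two that break, all of them bonds to hydrogen. C6-O9 rises to a double bond, and C8-O2 drops to a single bond. The carbon-fluorine bonds and the carbon-carbon bonds of the chain stay as drawn.

New on the right: formaldehyde, with O9 bearing no hydrogen, and the fluorinated alcohol, with C8 bearing two hydrogens and O2 bearing the former H9.

Both barriers are electronic energies in the gas phase, counted from the separated molecules, on geometries from B3LYP-D3(BJ)/def2-SVP. The barrier of this step: 24.2 kcal/mol at B3LYP/def2-SVP; 20.5 kcal/mol at B3LYP-D3(BJ)/def2-SVP; the move, -3.7 kcal/mol. Its class, 38 steps computed alike, has a median of -4.9 kcal/mol for that change, with eight of ten from -7.0 kcal/mol to -4.0 kcal/mol: this step lies over the upper end of that span. What to allow for on a next step of this class computed alike: 2.1 kcal/mol around the barrier at B3LYP/def2-SVP with the class's median added, as in eight of ten or more of these steps. Tried on this step: 19.3 kcal/mol expected, 20.5 kcal/mol found at B3LYP-D3(BJ)/def2-SVP: off by 1.2 kcal/mol, inside the allowance. On the same geometries the more reliable ωB97M-V/def2-TZVP gives this step a barrier of 30.0 kcal/mol.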